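Begin with me at the reactant end of the path, before any bond has started to change, and read the step as drawn: `[N-:6]=[N+:8]=[O:5].CC(C)N1C(=O)[CH:4]=[CH:2]C1=O>>CC(C)N1C(=O)[C@@H:4]2[O:5][N:8]=[N:6][C@@H:2]2C1=O`. The step drawn here, read from left to right, is a 1,3-dipolar cycloaddition of nitrous oxide to an alkene.

What do you have on the left? Two molecules. The smaller one is `[N-:6]=[N+:8]=[O:5]`, a chain of three atoms with N6 at one end, N8 in the middle and O5 at the other end. N6 carries the formal negative charge and N8 the formal positive charge. Neither end of the chain bears any further group.

The partner is `CC(C)N1C(=O)[CH:4]=[CH:2]C1=O`, a cyclic imide. Its ring has five atoms: the ring nitrogen, two carbonyl carbons, and the alkene carbons C4 and C2. What sits on those two reacting carbons? Each carries one hydrogen and is bonded to one carbonyl carbon of the ring, so each stands right next to a carbonyl group. Both carbonyl carbons are bonded to the ring nitrogen, and that nitrogen bears an isopropyl group, which is bonded to neither C4 nor C2.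

Now look at the right side, `CC(C)N1C(=O)[C@@H:4]2[O:5][N:8]=[N:6][C@@H:2]2C1=O`. Which bonds are new? Two bonds form: O5-C4 and N6-C2. Does any bond break outright? None does. O5-N8 drops to a single bond, and C4-C2 drops to a single bond. N6-N8 is drawn double on both sides of the arrow. The formal charges of the left side are gone from the drawing on the right.

Count the bonds at each reacting atom and you can check this. C4 ends up bonded to O5, C2, a carbonyl carbon and its hydrogen. C2 ends up bonded to N6, C4, the other carbonyl carbon and its hydrogen. N8 stands between O5 and N6. The chain has thus closed onto the alkene carbons, and C4 and C2 now belong to two rings, the imide ring and the new ring through O5, N8 and N6. The isopropyl group stays where it was drawn, on the ring nitrogen.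

Between the two ends of the path lies the saddle point, where the five reacting atoms form a ring.

Energies are electronic, at B3LYP-D3(BJ)/def2-SVP in the gas phase, counted from the complex of the two partners; how far a bond has come means the share made of its change in Wiberg bond order between the path's two ends. The step has a barrier of 28.5 kcal/mol and a reaction energy of +0.9 kcal/mol. The saddle point has O5-C4 at 2.03 Å (bond order 0.36) and N6-C2 at 1.98 Å (bond order 0.45). The 71 steps of its class, computed alike, have a median of 42% for how far the two forming bonds have come at the saddle point, and eight of ten lie between 39% and 46%; here it is 43% on the mean: this step lies inside that span. Halved at the median of their reaction energies, +0.9 kcal/mol, these steps show a median of 40% at the saddle points of the half with the lower reaction energies and of 44% in the other half: in this class the bonds have come less far at the saddle points of the steps with the lower reaction energies; this step is of the half with the lower reaction energies. Three classes, computed alike and ordered by their median reaction energies, each with that median and, behind it, the median of how far the bonds have come at its saddle points: a retro-Diels-Alder loss of dinitrogen from the bicyclic adduct of an azine and an alkene, 196 steps: -35.2 kcal/mol, 39%; a [3,3]-sigmatropic rearrangement of an allylic cyanate or thiocyanate to an isocyanate or isothiocyanate, 162 steps: -29.8 kcal/mol, 38%; this step's class, 71 steps: +0.9 kcal/mol, 42%. Eight of ten or more of the steps of this step's class keep within 4 points of its median; allow for as much on a next step of the class; less far the lower that next step's reaction energy. For steps of this kind the more reliable ωB97M-V/def2-TZVP puts the reaction energy about 6 kcal/mol lower than B3LYP-D3(BJ)/def2-SVP does, which would make it about -5 kcal/mol for this step. In electronic energy the step is therefore downhill, not uphill. At ωB97M-V/def2-TZVP the median reaction energy for this step's class would be about -5 kcal/mol in place of +0.9 kcal/mol, so over half of the steps counted for it are downhill, not uphill.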